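`C[C@@]1(c2ccc(F)cc2)C[C@@H:9]2[CH:4]=[CH:5][C@H:1]1[C:8](=O)[O:6]2`

Let us start with the two bridgeheads on the board. C1 carries the carbonyl carbon C8 and sits next to a quaternary carbon that bears a methyl group and a fluorophenyl group. C9 carries the ring oxygen O6 and sits next to a methylene group. O6 is joined to C8, which also carries the carbonyl oxygen, and C4 and C5 share the double bond between the two bridgeheads.

The reaction as drawn is `C[C@@]1(c2ccc(F)cc2)C[C@@H:9]2[CH:4]=[CH:5][C@H:1]1[C:8](=O)[O:6]2>>O=[C:8]=[O:6].C[C@@]1(c2ccc(F)cc2)C[CH:9]=[CH:4][CH:5]=[CH:1]1`. The step drawn here, read from left to right, is a retro-Diels-Alder loss of carbon dioxide from the bicyclic adduct of a 2-pyrone and an alkene. Two bonds break, C1-C8 and C9-O6. In the drawing, C1-C5, C4-C9 and O6-C8 each rise to a double bond, and C5-C4 drops to a single bond.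

The forecaster reasoned that C1-C8 would stretch first and that the carbonyl carbon would begin to linearize as that bond lengthened. It thought that C9-O6 would lag, since the oxygen would keep its bonding to C9 until the carbonyl had largely rehybridized. It concluded that both bonds would change through the same transition state and that no separate intermediate would form, which should give a path of one stage. The forecaster argued that losing so stable a small molecule would be strongly exothermic and would place the transition state early, with both bonds only moderately stretched. It reasoned that the same release of energy would lower the barrier, and it guessed a value for that barrier from the structures alone.

Now we walk along the path from the reactant end. The level is B3LYP-D3(BJ)/def2-SVP in the gas phase and the energies are given in electronic energy, unless something else is named; a barrier is counted from the minimum at the reactant end of the path. The bond orders are of Wiberg's kind, in the IAO basis. We look at C1-C8 and C9-O6: at 50% of the stretch of the path in which the bonds change the electronic energy at B3LYP-D3(BJ)/def2-SVP in the gas phase is 31.2 kcal/mol above the minimum at the reactant end of the path, with C1-C8 at 1.75 Å (bond order 0.63), C9-O6 at 2.20 Å (0.28).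

Where does the transition state lie? The transition state lies at 51% of the stretch of the path in which the bonds change. On the character of that point, the blind forecast that the transition state would be early does not hold: judged by how far the bond changes have come at the transition state, 53% on average (under 40% early, over 60% late), the transition state is central; the per cent of the stretch says where it lies on the way, which is another measure.

Do C1-C8 and C9-O6 change together or one after the other? The blind forecast that C1-C8 would change before C9-O6 along the path does not hold: along the path C1-C8 lags behind C9-O6. C9-O6 reaches half of its change at 38% of the stretch of the path in which the bonds change, and C1-C8 reaches half of its change at 60% of that stretch. As for the overall shape, the blind forecast that the path would run in one stage holds: along the path the bonds change in one stage.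

How high is the climb? The calculation finds a barrier of 37.9 kcal/mol in electronic energy above the minimum at the reactant end of the path at ωB97M-V/def2-TZVP//B3LYP-D3(BJ)/def2-SVP in the gas phase. Beside it stands a barrier of 31.2 kcal/mol in electronic energy above the minimum at the reactant end of the path at B3LYP-D3(BJ)/def2-SVP in the gas phase. The blind forecast of 33.0 kcal/mol for the barrier in electronic energy above the minimum at the reactant end of the path at B3LYP-D3(BJ)/def2-SVP in the gas phase was 1.8 kcal/mol too high, which counts as a hit.

Back to C1-C8 and C9-O6: at 99% of the stretch of the path in which the bonds change the electronic energy at B3LYP-D3(BJ)/def2-SVP in the gas phase is 10.5 kcal/mol above the minimum at the reactant end of the path, with C1-C8 at 2.36 Å (bond order 0.09), C9-O6 at 2.55 Å (0.02). The point at 99% of that stretch is not the path's end: its energy stands 19.0 kcal/mol above the minimum at the product end of the path. The calculation gives a reaction energy in electronic energy between the minima at the two ends of the path at B3LYP-D3(BJ)/def2-SVP in the gas phase that comes to -8.5 kcal/mol.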